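`COC(=O)[C:8]1=[C:3](c2ncco2)[N:7](C)[C:6](=[O:2])[C:4]1=[O:10]`

Which bonds have to be made and which broken, from N7 and C6 round to C4 and C8? Read them off the reaction as drawn: `COC(=O)[C:8]1=[C:3](c2ncco2)[N:7](C)[C:6](=[O:2])[C:4]1=[O:10]>>COC(=O)[C:8](/[C:3](c1ncco1)=[N:7]/C)=[C:4]=[O:10].[C-:6]#[O+:2]`. As drawn, from left to right, this step is a loss of carbon monoxide from a pyrrole-2,3-dione to an imidoylketene.

Start with the reactant, `COC(=O)[C:8]1=[C:3](c2ncco2)[N:7](C)[C:6](=[O:2])[C:4]1=[O:10]`. What do you see? A five-membered ring of C8, C3, N7, C6 and C4. C8 and C3 share the carbon-carbon double bond of that ring. C8 bears a methyl ester group, and C3 bears an oxazole ring, joined through the carbon that stands between the nitrogen and the oxygen of the oxazole. N7 bears a methyl group and has C3 and C6 as its neighbours in the five-membered ring. C6 and C4 are neighbours as well, and each is a carbonyl carbon: C6 holds O2, and C4 holds O10. You have two carbonyl groups side by side, and C6 is the one attached to nitrogen.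

What has to break? Two bonds, N7-C6 and C6-C4, the two that tie C6 into the ring. No new bond forms between atoms that were apart; each remaining change is a change of order. Where does C6 go? It leaves with O2 as carbon monoxide, `[C-:6]#[O+:2]`, and C6-O2 rises to a triple bond. The open chain left behind is `C/[N:7]=[C:3](/[C:8](=[C:4]=[O:10])C(=O)OC)c1ncco1`. N7-C3 rises to a double bond, C8-C3 drops to a single bond, and C4-C8 rises to a double bond. C4 now bears only C8 and O10, the ketene carbon of the product, while C3 is the imine carbon, with the oxazole ring still on it.

Both barriers are electronic energies in the gas phase, counted from the reactant at its lowest located minimum, on geometries from B3LYP-D3(BJ)/def2-SVP. +0.1 kcal/mol: by so much this step's barrier moves from M06-2X/def2-TZVP, 40.8 kcal/mol, to ωB97M-V/def2-TZVP, 40.9 kcal/mol. Over 176 steps of the class, computed alike, that change has a median of +0.1 kcal/mol; its middle eight tenths run from -0.3 kcal/mol to +0.5 kcal/mol: this step lies inside that span. The class's median move, +0.1 kcal/mol, is small: what counts on a next step of this class computed alike is the allowance: the barrier at M06-2X/def2-TZVP with the median added came within 0.4 kcal/mol of the barrier at ωB97M-V/def2-TZVP in eight of ten or more of these steps. For this step the sum is 40.9 kcal/mol and the barrier at ωB97M-V/def2-TZVP 40.9 kcal/mol: 0.0 kcal/mol apart, within the allowance; taken as it is, the barrier at M06-2X/def2-TZVP misses that at ωB97M-V/def2-TZVP by 0.1 kcal/mol; this step is one of the 176 steps counted.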